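In `CC(C)(N)[N:2]=[C:7]=O.[CH4:1]>>CC(C)(N)[NH:2][C:7](=O)[CH3:1]`, the bonds that have to be made are C1-C7 and N2-H1, and the bond that has to be broken is C1-H1. The class of this step gathers steps that start from two molecules, drawn from a public data set and recomputed alike, in each of which, as here, a carbon-carbon bond forms, a hydrogen-nitrogen bond forms, a carbon-hydrogen bond breaks and a carbon-nitrogen double bond becomes a single bond. Membership goes by the changing bonds and by which of them share an atom, not by what else the molecules bear; the largest member has 10 non-hydrogen atoms. One molecule, `CC(C)(N)[N:2]=[C:7]=O`, is an isocyanate: its nitrogen N2 is doubly bonded to C7, which is in turn doubly bonded to an oxygen atom. N2 also carries a saturated carbon that bears two methyl groups and an amino group. As drawn, N2 has two neighbours, that saturated carbon and C7, and C7 has two, N2 and the oxygen atom. The other molecule, `[CH4:1]`, is methane: C1 carries four hydrogen atoms, and H1 is one of them. Neither molecule carries a formal charge, and neither contains a ring. In the step, H1 passes from C1 to N2, C1 attaches to C7, and N2-C7 drops to a single bond. At the saddle point the reacting atoms C1, C7, N2 and H1 form a ring of four atoms. The product, `[CH3:1][C:7](=O)[NH:2]C(C)(C)N`, is an amide: C7 now bears C1 as a methyl group, and N2 now bears the former H1. The geometries come from B3LYP-D3(BJ)/def2-SVP; the barriers, electronic energies in the gas phase, count from the separated molecules. This step's barrier reads 69.5 kcal/mol at M06-2X/def2-TZVP and 68.9 kcal/mol at ωB97M-V/def2-TZVP, a move by -0.6 kcal/mol. In its class, 76 steps computed alike, the same change comes to -0.9 kcal/mol in the median and to between -1.6 kcal/mol and +0.5 kcal/mol in eight of ten: this step lies inside that span. Here the allowance outweighs the class's median move, -0.9 kcal/mol; what carries over to a next step computed alike is the barrier at M06-2X/def2-TZVP plus the class's median, with an allowance of 1.4 kcal/mol, as an estimate of the barrier at ωB97M-V/def2-TZVP: eight of ten or more of the counted steps lay inside. This step's own barriers, 69.5 kcal/mol at M06-2X/def2-TZVP and 68.9 kcal/mol at ωB97M-V/def2-TZVP, differ by 0.6 kcal/mol; once the median is added the distance is 0.3 kcal/mol (the sum: 68.6 kcal/mol): within the allowance. This step is one of the 76 steps counted.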